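`CC(C)(C)[S@H+:5][SiH2-:2]`

Which bonds have to be made and broken in this step, and what does each molecule look like at the reacting atoms?

Two bonds have to change: Si2-H5 forms and S5-H5 breaks, in the reaction as drawn: `CC(C)(C)[S@H+:5][SiH2-:2]>>CC(C)(C)[S:5][SiH3:2]`.

The step drawn here, read from left to right, is a shift of a hydrogen from sulfur to silicon in the Lewis adduct of a silylene with a single thiol molecule, the second half of the insertion into the S-H bond, computed in the gas phase.

On the left stands the adduct. S5 carries a formal positive charge and has three partners: the central carbon of the tert-butyl group, Si2 and H5. Si2 carries a formal negative charge and, beyond S5, holds two hydrogens of its own. On the right stands a neutral molecule with no formal charge on either atom. S5 now has two partners, that same carbon and Si2, and bears no hydrogen. Si2 has three hydrogens, the former H5 among them, and S5 as its fourth partner.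

One set of geometries, optimised at B3LYP-D3(BJ)/def2-SVP, serves both levels; reaction energies are differences between the reactant and the product, each at its lowest located minimum; the comparison is of electronic energies in the gas phase.

The reaction energy of this step is -40.9 kcal/mol at B3LYP-D3(BJ)/def2-SVP, -42.8 kcal/mol at ωB97M-V/def2-TZVP; that is a shift of -1.9 kcal/mol.

In this class, with 141 steps counted, shifts run from -2.5 kcal/mol to -0.9 kcal/mol in eight cases of ten, with a median of -1.7 kcal/mol; this step, one of those counted, lies inside that span.

As to a further step of the class, its reaction energy at B3LYP-D3(BJ)/def2-SVP less 1.7 kcal/mol stands for the one at ωB97M-V/def2-TZVP; 0.8 kcal/mol is the margin, that span's farthest reach from its median; the margin tells how well the one level can stand in for the other in this class, not how accurate either is.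

This step by the rule: -40.9 kcal/mol less 1.7 kcal/mol comes to -42.6 kcal/mol; at ωB97M-V/def2-TZVP the calculation gives -42.8 kcal/mol; the two values lie 0.2 kcal/mol apart, inside the margin; the rule aside, 1.9 kcal/mol separates the value at B3LYP-D3(BJ)/def2-SVP from the value at ωB97M-V/def2-TZVP.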